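`[H]/N=[CH:7]\[CH3:8].[H]/[N:9]=[CH:6]/C(C)C`

As drawn, the reacting carbon C7 of the two-carbon imine carries a methyl group, built from C8 and its three hydrogens, and the reacting carbon C6 of the other imine carries an isopropyl group: `[H]/N=[CH:7]\[CH3:8].[H]/[N:9]=[CH:6]/C(C)C>>N=[C:7]=[CH2:8].CC(C)[CH2:6][NH2:9]`. What changes in this step is this: a carbon-hydrogen bond forms, a hydrogen-nitrogen bond forms, two carbon-hydrogen bonds break, a carbon-carbon single bond becomes a double bond and a carbon-nitrogen double bond becomes a single bond; the class of this step holds steps that start from two molecules, taken from a public data set and computed anew, that share one pattern of such changes with it. The class takes in which changing bonds share an atom and leaves out all else in a structure; in size the members go up to 9 non-hydrogen atoms.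

The two-carbon imine is the molecule that gives up hydrogen: C7 holds H7, and C8 holds H8 as one of its three hydrogens. The other imine is the molecule that takes up hydrogen: C6 holds one hydrogen beside the isopropyl group, and N9, double-bonded to C6, holds one hydrogen. C7-H7 breaks and C6-H7 forms. C8-H8 breaks and N9-H8 forms. C8-C7 rises to a double bond, and C6-N9 drops to a single bond. No bond forms between two non-hydrogen atoms in this step, and the only new links between the two molecules run through H7 and H8. At the saddle point the reacting atoms form a ring of six atoms: C7, H7, C6, N9, H8 and C8. The products are a ketenimine, whose C7 bears no hydrogen and stands between two double bonds, and a primary amine, whose C6 and N9 each bear two hydrogens.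

In this class two molecules meet at the saddle point; level, geometries and harmonic frequencies: B3LYP-D3(BJ)/def2-SVP; ideal gases, 298.15 K, 1 atm each; barriers count from the separated molecules. A Gibbs free energy of activation adds to the electronic barrier the changes in zero-point energy, thermal enthalpy and, times minus the temperature, entropy. This step's barrier is 49.4 kcal/mol in electronic energy and 57.8 kcal/mol in free energy: a correction of +8.4 kcal/mol. +12.5 kcal/mol is the entropy term by itself: where two molecules moved and turned freely, one unit does so at the saddle point, and the rest has become vibration. 43 of this class's steps give a median correction of +8.6 kcal/mol; their middle four fifths span +7.4 kcal/mol to +9.4 kcal/mol; the step told here lies inside that range. With 8.6 kcal/mol added, the electronic barrier met the barrier in free energy within 1.2 kcal/mol in at least four of five counted steps; the same serves for a further step of the class. Applied here the rule yields 58.0 kcal/mol, the calculation 57.8 kcal/mol; that leaves 0.2 kcal/mol, which is inside the margin.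

How often such an estimate holds was counted on some computed cases of the class; for further cases it may hold less often.

On the same geometries the more reliable ωB97M-V/def2-TZVP gives this step an electronic barrier of 59.1 kcal/mol.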